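Take `c1coc([C:9](CCC/[CH:3]=[CH:1]/[CH:4]=[CH2:7])=[CH2:6])n1>>c1coc([C@:9]23CCC[C@@H:3]2[CH:1]=[CH:4][CH2:7][CH2:6]3)n1`: two bonds have to be made, C7-C6 and C3-C9, and nothing comes off the molecule. What pays for them is double bonds. C7-C4 drops to a single bond, C1-C3 drops to a single bond, and C6-C9 drops to a single bond, while C4-C1 rises to a double bond. Three double bonds go in at these atoms and one comes out. That is the bookkeeping of an intramolecular Diels-Alder reaction, with the diene and the alkene on one chain.

Now read the starting material along that chain. The diene is C3, C1, C4 and C7 in a row, and C7 is a plain methylene end. C3 is tied to three methylene groups in a row, and these lead to C9. C9 carries the oxazole ring, joined through the ring carbon that stands between oxygen and nitrogen, and it is double-bonded to C6, a second methylene end.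

Now walk round the product. C9, C3, C1, C4, C7 and C6 make a new six-membered ring, and C1-C4 is the one double bond in it. The three methylene groups, with C3 and C9, make a five-membered ring, and the two rings share the C3-C9 bond. C9 ends up with four carbon neighbours: the oxazole carbon, C3, C6 and a methylene of the tether. C3 keeps its one hydrogen, and the product is drawn as a single stereoisomer with stereocentres at C3 and C9. The oxazole ring is drawn the same on both sides of the arrow.

How high is the climb from this open chain to the saddle point on the way to that ring system?

No structure was relaxed in a solvent: each number there rests on single points at the gas-phase geometries and is set against the gas phase; energies are electronic, at B3LYP-D3(BJ)/def2-SVP, the barrier counted from the minimum at the reactant end of the path; 0.5 kcal/mol or less counts as about the same. In the calculation this ring closure has a barrier of 18.4 kcal/mol in the gas phase. In acetonitrile the conductor-like model raises the barrier by 0.1 kcal/mol and SMD lowers it by 0.1 kcal/mol: both count as about the same as in the gas phase. In toluene the conductor-like model raises the barrier by 0.1 kcal/mol and SMD lowers it by 0.1 kcal/mol: both count as about the same as in the gas phase. In the conductor-like model the barrier comes out about the same in acetonitrile and in toluene: 0.0 kcal/mol apart. By charge is meant the IAO charge. The labelled atoms are the diene carbons C3, C1, C4 and C7 and the alkene carbons C9 and C6, and the bonds that change at them are C7-C6 and C3-C9, which form, C7-C4, C1-C3 and C6-C9, which drop to single bonds, and C4-C1, which rises to a double bond. Signs aside, the labelled atoms bear about as much charge at the transition state as at the reactant end of the path. In every 100 steps computed alike whose labelled atoms bear about as much charge, signs aside, at the transition state, acetonitrile in the conductor-like model lowers the barrier in 46, raises it in 18 and leaves it about the same in 36: this step belongs to the 36 with about the same barrier; in SMD acetonitrile leaves this step's barrier about the same.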